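What does it cost to walk one hydrogen across a single carbon-carbon bond and onto a carbene carbon? The step on the page is `CC(C)(C)[CH2:2][C:5][Cl:3]>>CC(C)(C)/[CH:2]=[CH:5]/[Cl:3]`. The step drawn here, read from left to right, is a 1,2-shift of hydrogen in a singlet carbene.

Read the drawing as you would any scheme. C5 carries the chlorine and C2, and nothing else. C2 carries the tert-butyl group and two hydrogens, one of them H2. H2-C2 breaks, H2-C5 forms, and C2-C5 rises to a double bond. The chlorine sits on C5 at both ends, and the tert-butyl group sits on C2 at both ends. That leaves several things open. How stretched is the moving hydrogen between its two carbons at the saddle point? Where does that point lie between the two ends? Where does the charge go? And how high is the climb?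

Start with the hydrogen itself. The path opens with H2-C2 measuring 1.12 Å at the reactant end of the path and ends with H2-C5 measuring 1.09 Å at the product end of the path. Between those two ends the hydrogen stands with 1.32 Å for H2-C5 and 1.31 Å for H2-C2 at the transition state.

To say how far the bonds have come, one definition is needed: by bond order is meant the Wiberg bond order in the IAO basis, by charge the IAO charge, at B3LYP-D3(BJ)/def2-SVP. On average the two forming and breaking bonds stand at 47% of their change in bond order at the transition state, and the transition state is central. Along the path the bonds change in one stage. The heavy atoms at the saddle point appear in the calculation with C2-C5 with a bond order of 1.47 at the transition state and C5-Cl3 with a bond order of 1.07.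

Which carbon takes on electrons as the hydrogen crosses? On the receiving carbon there is a charge of -0.15 e on C5 at the reactant end of the path, then a charge of -0.28 e on C5 at the transition state. On the carbon giving up the hydrogen there is a charge of -0.26 e on C2 at the reactant end of the path, then a charge of -0.10 e on C2 at the transition state.

Now the cost, with the convention stated once: what follows is electronic energy at ωB97M-V/def2-TZVP on geometries from B3LYP-D3(BJ)/def2-SVP in the gas phase, with each barrier counted from the reactant at its lowest located minimum, wherever nothing else is named. The calculation gives this step a barrier that comes to 9.4 kcal/mol above the reactant at its lowest located minimum, in electronic energy at ωB97M-V/def2-TZVP//B3LYP-D3(BJ)/def2-SVP in the gas phase.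

And where does the step end? The path finishes with a -57.2 kcal/mol reaction energy between the reactant and the product, each at its lowest located minimum, in electronic energy at ωB97M-V/def2-TZVP//B3LYP-D3(BJ)/def2-SVP in the gas phase.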